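Study notes, starting from the drawn structures: `C(C(C)C)NC(=O)/[CH:6]=[CH:2]/C=C/CCCCC#CC#CC.[CH:8]1[CH:3]=[CH:9]C[CH:4]=1.C1CC(NC(=S)Nc2cc(cc(C(F)(F)F)c2)C(F)(F)F)CCC1>>C(C)#CC#CCCCC/C=C/[C@@H:2]1[C@@H:6](C(NCC(C)C)=O)[C@H:4]2[CH:8]=[CH:3][C@@H:9]1C2.C(=S)(Nc1cc(C(F)(F)F)cc(c1)C(F)(F)F)NC1CCCCC1`

As drawn, the step is a Diels-Alder reaction of an unsaturated carbonyl compound with a thiourea beside it.

Reading the left side: the substrate has a long chain with two triple bonds at one end and an amide at the other. Two alkenes sit next to each other before the amide. C6 carries the amide carbonyl and C2 carries the neighbouring alkene. The cyclopentadiene is a five-membered ring with C9=C3 and C8=C4 as its double bonds, and a ring methylene links C9 and C4. The aryl cyclohexyl thiourea is drawn the same on both sides.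

Reading the right side: C2-C9 and C6-C4 are the new bonds. C2-C6 drops to a single bond, and so do C9-C3 and C8-C4. C3-C8 turns into a double bond. The remote alkene and both triple bonds are drawn unchanged in the product.

The forecaster saw the drawings, the changing bonds, the method and the questions, and no number. The forecaster reasoned that an amide is a weak acceptor because nitrogen donation competes with conjugation. It reasoned that the two nitrogen-hydrogen groups of the thiourea should bind the amide oxygen and recover part of that activation. The forecaster thought that the reactive diene would help too. The forecaster judged that conjugation of the alkene on C2 would stabilise the reactant and raise the barrier slightly.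

On the geometry, the forecaster reasoned that the carbon further from the carbonyl would be the more electrophilic end of the alkene. C2-C9 should therefore be the shorter new bond at the transition state. The forecaster argued that binding at the carbonyl would increase this polarisation. The forecaster also thought that the alkenyl group on C2 would compete with the amide in delocalising charge and moderate the imbalance.

The neural network potential OrbMol v2 supplied structures and energies. The potential stands in for ωB97M-V/def2-TZVPD. Energies and geometries both carry a correction from a small network trained on related steps at the potential's target DFT level.

The measure is gas-phase electronic energy, from the minimum at the start of the path; in that minimum the molecules form a single complex.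

For this step the computation yields a barrier that comes to 20.4 kcal/mol. The blind guess of 20.0 kcal/mol for the barrier turned out 0.4 kcal/mol too low. The start is one located arrangement of the partners, in one conformer, which need not be the lowest.

The energy balance of the step is a -18.1 kcal/mol reaction energy from start to end of the path, the products lying together as one complex.

Now the bonds. Bond orders are Wiberg values, from GFN2-xTB.

The two new bonds appear as C2-C9 with a bond order of 0.35 in the transition structure and C6-C4 with a bond order of 0.30. The old alkene of the substrate shows C2-C6 with a bond order of 1.40. Within the cyclopentadiene carbons the saddle point has C9-C3 with a bond order of 1.44, C3-C8 with a bond order of 1.41 and C8-C4 with a bond order of 1.46.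

For reference, the product has a C2-C9 separation of 1.57 Å at the product end of the path and C6-C4 at 1.56 Å at the end of the path.

The saddle point itself has C2-C9 measuring 2.13 Å in the transition state. The forecast of 2.10 Å for C2-C9 came out 0.03 Å too short.

The other new bond appears as C6-C4 at 2.24 Å at the saddle point. The forecast of 2.40 Å for C6-C4 lay 0.16 Å too long. A hydrogen bond that is not drawn joins a hydrogen on nitrogen of the aryl cyclohexyl thiourea to a carbonyl oxygen at all three points. Not drawn is a hydrogen bond at all three points, from another hydrogen on nitrogen of the aryl cyclohexyl thiourea to a carbonyl oxygen. The carbonyl group on the alkene lies under the diene (endo), and the other approach is not told here.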